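Which bonds have to be made and broken in `c1ccc([C:4]#[N+:6][N-:7][CH:5]=[CH2:2])cc1>>c1ccc([C:4]2=[N:6][N:7]=[CH:5][CH2:2]2)cc1`, what does its barrier come to in two kinds of calculation, and what do I allow for on a next step of the same class?

The bond to be made is C4-C2; C4-N6 and C5-C2 are the bonds to be partly undone, each keeping a link between its atoms. The step drawn here, read from left to right, is a 1,5-electrocyclisation of an N-vinyl nitrile imine.

Take the left-hand molecule atom by atom. A phenyl ring is attached to C4, and C4 is triply bonded to N6, which carries a formal positive charge. N6 is singly bonded to N7, which carries a formal negative charge. N7 holds the vinyl group: C5, with one hydrogen, is doubly bonded to C2, the terminal methylene carbon with two hydrogens. So the open chain of reacting atoms runs C4, N6, N7, C5, C2, with the phenyl ring at one end and the methylene carbon at the other.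

Now the changes, bond by bond. C4-C2 forms, and this joins the two ends of the chain. C4-N6 drops to a double bond. C5-C2 drops to a single bond. N7-C5 rises to a double bond. N6 and N7 stay joined by a single line in both drawings.

What is new in the product is a five-membered ring, closed by C4-C2, with the phenyl ring on C4 and both formal charges gone. C2 is now a ring methylene between C4 and C5.

Geometries from B3LYP-D3(BJ)/def2-SVP; on them electronic energies in the gas phase, barriers from the reactant at its lowest located minimum. -2.0 kcal/mol: by so much this step's barrier moves from B3LYP/def2-SVP, 19.6 kcal/mol, to B3LYP-D3(BJ)/def2-SVP, 17.6 kcal/mol. The class's own record, 100 steps computed alike: a median move of -1.5 kcal/mol, eight of ten from -2.0 kcal/mol to -0.7 kcal/mol: this step lies at the lower edge of that span. In eight of ten or more of these steps the class's median, added to the barrier at B3LYP/def2-SVP, gave the barrier at B3LYP-D3(BJ)/def2-SVP to within 0.8 kcal/mol: on a next step of the class computed alike allow for that much. For this step the sum is 18.1 kcal/mol and the barrier at B3LYP-D3(BJ)/def2-SVP 17.6 kcal/mol: 0.5 kcal/mol apart, within the allowance; with nothing added the two barriers lie 2.0 kcal/mol apart; this step is one of the 100 steps counted.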